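The quinone `O=C1C=C(Cl)C(=O)[CH:4]=[CH:3]1` has two carbonyl groups in a six-membered ring and one chlorine on a ring carbon. C3 and C4 each bear a hydrogen, and each stands next to a carbonyl carbon. The carbonyl next to C4 is also bonded to the carbon with the chlorine. The same molecule with other labels, `O=C1C=CC(=O)[CH:10]=[C:7]1Cl`, shows the second double bond: C7 bears the chlorine, C10 bears a hydrogen, and each stands next to a carbonyl carbon. The partner, `[CH:2]#[N+:6][O-:9]`, has C2 with one hydrogen, a triple bond from C2 to N6, and O9 on N6. N6 carries a formal plus charge and O9 a formal minus charge.

Which bonds can form? C2 and O9 are the two ends of the dipole, and each double bond of the quinone offers two carbons, so four ways open up. Path 1 is drawn as `[CH:2]#[N+:6][O-:9].O=C1C=C(Cl)C(=O)[CH:4]=[CH:3]1>>O=C1C=C(Cl)C(=O)[C@@H:4]2[O:9][N:6]=[CH:2][C@H:3]12`: C2-C3 forms and O9-C4 forms. Path 2 swaps the ends on the same double bond: C2-C4 forms and O9-C3 forms. On the chlorinated double bond, path 4 forms C2-C10 and O9-C7, and path 3 forms C2-C7 and O9-C10. At the transition state of each path the reacting atoms form a ring of five atoms.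

Which site and which orientation should come out with the lower barrier? The forecaster reasoned that the bare double bond would be the better site, with both of its carbons electrophilic and open to approach. The forecaster argued that the chlorine would stand in the way of either end of the dipole at C7, and that its lone pair would feed electron density back into that double bond. It judged that path 3 and path 4 would therefore lie above path 1 and path 2. Within the bare bond the forecaster reasoned that the pull of the chlorine through the neighbouring carbonyl would make C4 the more electron-poor carbon, which is probably mistaken, as that carbonyl draws mainly on the far carbon, C3. The forecaster expected that O9 would go to C4 and C2 to C3, and that path 1 would lie marginally below path 2. On the chlorinated bond the forecaster thought that C2 on C7 would force the forming carbon-carbon bond into the chlorine. It expected that O9 on C7 with C2 on C10 would be the less encumbered choice, and that path 3 would have the highest barrier of the four.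

Now the barriers. Energies are given in electronic energy at ωB97M-V/def2-TZVP//B3LYP-D3(BJ)/def2-SVP in the gas phase and a barrier is counted from the separated molecules, unless something else is named. The blind forecast that the barriers would rise in the order path 1, path 2, path 4 and path 3 holds as far as the calculation tells them apart: in rising order of the barrier in electronic energy above the separated molecules at ωB97M-V/def2-TZVP//B3LYP-D3(BJ)/def2-SVP in the gas phase: path 1, 11.0 kcal/mol, and path 2, 11.1 kcal/mol, and path 4, 12.0 kcal/mol, about the same; path 3, 14.5 kcal/mol.

What separates the two orientations on the bare double bond? In the calculation, the barrier in electronic energy above the separated molecules at ωB97M-V/def2-TZVP//B3LYP-D3(BJ)/def2-SVP in the gas phase of path 2 and that of path 1 lie 0.1 kcal/mol apart, which counts as about the same. Path 1 and path 2 lie too close to name a winner. For path 4, the barrier in electronic energy above the separated molecules at ωB97M-V/def2-TZVP//B3LYP-D3(BJ)/def2-SVP in the gas phase of path 1 and that of path 4 lie 1.0 kcal/mol apart, which counts as about the same. For path 3, the barrier in electronic energy above the separated molecules at ωB97M-V/def2-TZVP//B3LYP-D3(BJ)/def2-SVP in the gas phase of path 1 lies 3.5 kcal/mol below that of path 3.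

How far have the forming bonds come at these saddle points? The bond orders are of Wiberg's kind, in the IAO basis and the charges are IAO charges, at B3LYP-D3(BJ)/def2-SVP. The transition state is early in all four paths. On average the two forming bonds stand at 29% of their change in bond order at the transition state of path 1, and on average the two forming bonds stand at 29% of their change in bond order at the transition state of path 2. On average the two forming bonds stand at 27% of their change in bond order at the transition state of path 4, and on average the two forming bonds stand at 32% of their change in bond order at the transition state of path 3.

How evenly do the two forming bonds move? The computed structures give this order: in rising order of the synchronicity at the transition state: path 4, 0.67; path 1, 0.81, and path 2, 0.84, and path 3, 0.85, about the same. C2-C10 is further along than O9-C7 at the transition state of path 4.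

What charges do the quinone carbons carry at the saddle points? Among them stands C3 with a charge of -0.18 e at the transition state of path 1, beside C4 with a charge of -0.15 e. The same two atoms appear as C4 with a charge of -0.19 e at the transition state of path 2, beside C3 with a charge of -0.14 e. The chlorinated double bond has C10 with a charge of -0.19 e at the transition state of path 4, beside C7 with a charge of -0.03 e. With the ends swapped there is C7 with a charge of -0.06 e at the transition state of path 3, beside C10 with a charge of -0.15 e.

Where do the four products stand against the starting molecules? The optimised structures place them in rising order of the reaction energy in electronic energy between the separate, relaxed molecules of the two sides at ωB97M-V/def2-TZVP//B3LYP-D3(BJ)/def2-SVP in the gas phase: path 4, -42.1 kcal/mol; path 1, -40.6 kcal/mol, and path 2, -40.4 kcal/mol, about the same; path 3, -36.6 kcal/mol.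

How do the barriers look at the level of the geometries? The first of the four is a barrier on path 1 of 6.5 kcal/mol in electronic energy above the separated molecules at B3LYP-D3(BJ)/def2-SVP in the gas phase. Beside it stands a barrier on path 2 of 6.8 kcal/mol in electronic energy above the separated molecules at B3LYP-D3(BJ)/def2-SVP in the gas phase. Then comes a barrier on path 4 of 7.3 kcal/mol in electronic energy above the separated molecules at B3LYP-D3(BJ)/def2-SVP in the gas phase. The fourth is a barrier on path 3 of 10.3 kcal/mol in electronic energy above the separated molecules at B3LYP-D3(BJ)/def2-SVP in the gas phase.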